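`Fc1ccc([C:7]([CH:4]=[CH2:6])=[CH2:8])cc1.FC(F)[CH:2]=[O:5]`

Question: what does "the barrier" of this step mean, counted from each starting point and at each level on offer?

Answer: the reacting atoms C6, C4, C7, C8, O5 and C2 form a ring of six atoms in the step `Fc1ccc([C:7]([CH:4]=[CH2:6])=[CH2:8])cc1.FC(F)[CH:2]=[O:5]>>Fc1ccc([C:7]2=[CH:4][CH2:6][C@H:2](C(F)F)[O:5][CH2:8]2)cc1`. The step drawn here, read from left to right, is a hetero-Diels-Alder reaction of a diene with a heterodienophile. The diene `[CH2:6]=[CH:4][C:7](=[CH2:8])c1ccc(F)cc1` supplies C6, C4, C7 and C8, and it carries a fluorophenyl ring on C7. The heterodienophile `[O:5]=[CH:2]C(F)F` supplies C2 and O5, and it carries a difluoromethyl group on C2. The new bonds are C6-C2 and C8-O5. C4-C7 rises to a double bond. C6-C4 drops to a single bond, C7-C8 drops to a single bond, and C2-O5 drops to a single bond. The transition state is endo, with the difluoromethyl group as the reference group.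

Three questions are open. How high is the climb to this saddle point? From which minimum is the climb counted? What becomes of it when other levels are applied to the same structures?

Unless something else is named, an energy here is an electronic energy at ωB97M-V/def2-TZVP on geometries from B3LYP-D3(BJ)/def2-SVP in the gas phase and a barrier is counted from the separated molecules. The calculation gives the step a barrier that comes to 18.4 kcal/mol in electronic energy above the separated molecules at ωB97M-V/def2-TZVP//B3LYP-D3(BJ)/def2-SVP in the gas phase.

The starting point comes next. The two partners also form a complex, and this minimum at the reactant end of the path is a second place to count from. The same saddle point then carries a barrier that comes to 21.4 kcal/mol in electronic energy above the complex of the two partners at ωB97M-V/def2-TZVP//B3LYP-D3(BJ)/def2-SVP in the gas phase. How far apart do the two zeros lie? Counted from the complex of the two partners the barrier in electronic energy at B3LYP-D3(BJ)/def2-SVP in the gas phase is 4.8 kcal/mol higher than counted from the separated molecules. One caution: in a basis of this size each partner borrows the other's basis functions once the two are close, which lowers the complex and the transition state by a few kcal/mol against the separated molecules (basis-set superposition).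

Now the level of theory, with the structures left as they are. The barrier in electronic energy above the separated molecules in the gas phase, always with the saddle point and the minima on both sides as optimised at B3LYP-D3(BJ)/def2-SVP, comes to 12.1 kcal/mol at B3LYP-D3(BJ)/def2-SVP, 11.5 kcal/mol at B3LYP-D3(BJ)/6-31G(d), 16.7 kcal/mol at M06-2X/6-311+G(d,p), 19.7 kcal/mol at ωB97X-D/def2-TZVP and 18.4 kcal/mol at ωB97M-V/def2-TZVP. Each of these values can be set against the level of the geometry itself. For the first comparison, in electronic energy in the gas phase, the change from B3LYP-D3(BJ)/def2-SVP to B3LYP-D3(BJ)/6-31G(d)//B3LYP-D3(BJ)/def2-SVP moves the barrier, counted from the separated molecules, by 0.6 kcal/mol: the two values count as about the same. For the second, in electronic energy in the gas phase, the change from B3LYP-D3(BJ)/def2-SVP to M06-2X/6-311+G(d,p)//B3LYP-D3(BJ)/def2-SVP raises the barrier, counted from the separated molecules, by 4.6 kcal/mol. For the third, in electronic energy in the gas phase, the change from B3LYP-D3(BJ)/def2-SVP to ωB97X-D/def2-TZVP//B3LYP-D3(BJ)/def2-SVP raises the barrier, counted from the separated molecules, by 7.6 kcal/mol.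

Where does the step lead? It ends in `Fc1ccc([C:7]2=[CH:4][CH2:6][C@H:2](C(F)F)[O:5][CH2:8]2)cc1`, a six-membered ring that contains O5 and the double bond C4-C7. The path shows a -27.0 kcal/mol reaction energy in electronic energy between the minima at the two ends of the path at B3LYP-D3(BJ)/def2-SVP in the gas phase. The step has a -27.6 kcal/mol reaction energy in electronic energy between the minima at the two ends of the path at ωB97M-V/def2-TZVP//B3LYP-D3(BJ)/def2-SVP in the gas phase.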